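What does it cost this aryl radical to close its ring?

Take the drawing first: `C(SC)(=O)c1c(O[C@@H]2O[C@H](CO)[C@@H](O)[C@H](O)[C@H]2O)c(c(OC[CH:1]=[CH2:8])[c:7]c1C(C)C)C>>[C@@H:1]1([CH2:8])[c:7]2c(c(c(O[C@H]3[C@@H]([C@@H](O)[C@H](O)[C@@H](CO)O3)O)c(c2C(C)C)C(SC)=O)C)OC1`. C7 is the ring carbon that carries the odd electron. One neighbour of C7 bears the isopropyl group, and the other bears the allyloxy chain. C1 is the inner alkene carbon of that chain, and C8 is its terminal methylene. The thioester, the glycosyloxy group and the methyl group fill the other three ring positions. C1-C7 is the one new bond, and C8-C1 drops to a single bond. The product carries the odd electron on C8.

The change drawn is an attack of an aryl radical on an allyl group that closes a five-membered ring.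

From the structures alone, what would one reason? The forecaster reasoned that an aryl radical with its odd electron in the ring plane would be very reactive. The forecaster expected a strongly exothermic closure, so the transition state should be early with a long forming bond. The forecaster expected some cost from the imperfect approach angle to the alkene. The forecaster judged that the isopropyl, thioester and glycosyl groups would matter only modestly. The forecaster thought that freezing the rotors of the allyl chain would add an entropic penalty.

Now compare the structures. In the reactant the alkene has a C8-C1 distance of 1.32 Å at the reactant end. The saddle point has C1-C7 at 2.31 Å at the saddle and C8-C1 at 1.35 Å at the saddle. The guess of 2.32 Å for C1-C7 lay 0.01 Å too long. The product has a C1-C7 distance of 1.53 Å at the product end and C8-C1 at 1.49 Å at the product end of the path.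

For the energies, barriers count from the minimum on the reactant side, as gas-phase free energy (Grimme's treatment of low modes, 1 atm and 298 K). Behind both geometries and energies stands OrbMol v2 (a neural network potential). This closure has a barrier of 4.2 kcal/mol. The blind forecast of 6.5 kcal/mol for the barrier turned out 2.3 kcal/mol too high. The balance of the step is a reaction energy of -30.3 kcal/mol between the path's two minima. The path was traced from a single initial conformer. The potential imitates ωB97M-V/def2-TZVPD.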